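A: Start with the ring of atoms in which the bonds change. Go round it in `O[C:6](O)([OH:5])[CH2:1][CH:7]=[CH2:3]`: H5, O5, C6, C1, C7, C3. At the saddle point these six reacting atoms form a ring.

B: Which bonds go, read from the structures?

A: O5-H5 breaks and C6-C1 breaks. C3-H5 forms. Within the ring, C6-O5 rises to a double bond, C1-C7 rises to a double bond, and C7-C3 drops to a single bond.

B: So the hydroxyl hydrogen ends on the terminal alkene carbon, and the chain leaves the carbon that bears three oxygens.

A: Yes. The products are `O=C(O)O` and `C=CC`. The whole step is `O[C:6](O)([OH:5])[CH2:1][CH:7]=[CH2:3]>>O[C:6](O)=[O:5].[CH3:3][CH:7]=[CH2:1]`.

B: Where were the geometries found?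

A: The saddle point and the minima on both sides of it were optimised at B3LYP-D3(BJ)/def2-SVP, in the gas phase. The two remaining levels are single points on those geometries.

B: Then the open questions. How high is the barrier at the geometry's own level? How many kilocalories does the number move when the level changes, and in which direction?

A: A convention for the energies has to stand before any of them: what follows is electronic energy at B3LYP-D3(BJ)/def2-SVP in the gas phase wherever nothing else is named, with each barrier counted from the minimum at the reactant end of the path.

B: Shifts before absolute values, please. Take the levels in order of their names.

A: For the one named after the geometry's own, the calculation gives this result: set against B3LYP-D3(BJ)/def2-SVP, M06-2X/def2-TZVP//B3LYP-D3(BJ)/def2-SVP raises the barrier, counted from the minimum at the reactant end of the path, by 7.1 kcal/mol, both in electronic energy in the gas phase.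

B: And the remaining one?

A: There, by the calculation, set against B3LYP-D3(BJ)/def2-SVP, ωB97M-V/def2-TZVP//B3LYP-D3(BJ)/def2-SVP raises the barrier, counted from the minimum at the reactant end of the path, by 7.4 kcal/mol, both in electronic energy in the gas phase.

B: Now the barriers themselves, in the same order of levels.

A: By the calculation, on the geometries optimised at B3LYP-D3(BJ)/def2-SVP, the saddle point's and those of the minima on both sides, the barrier in electronic energy above the minimum at the reactant end of the path in the gas phase comes to 37.2 kcal/mol at B3LYP-D3(BJ)/def2-SVP, 44.4 kcal/mol at M06-2X/def2-TZVP and 44.7 kcal/mol at ωB97M-V/def2-TZVP.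

B: What of the energy between the two ends of the path? Same order again.

A: For the geometry's own level the calculation gives a reaction energy in electronic energy between the minima at the two ends of the path at B3LYP-D3(BJ)/def2-SVP in the gas phase that comes to -9.7 kcal/mol.

B: Next level?

A: There the calculation gives a reaction energy in electronic energy between the minima at the two ends of the path at M06-2X/def2-TZVP//B3LYP-D3(BJ)/def2-SVP in the gas phase that comes to -5.1 kcal/mol.

B: And the third?

A: The calculation gives a reaction energy in electronic energy between the minima at the two ends of the path at ωB97M-V/def2-TZVP//B3LYP-D3(BJ)/def2-SVP in the gas phase that comes to -6.3 kcal/mol.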